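Question: what does the step `C[CH:2]([N:3]=[O:6])[C:4](=O)O>>C/[CH:2]=[N+:3](\[O-:6])[C:4](=O)O` do to its bonds, and how far, and which way, is its barrier corrected? C4-N3 has to be made and C2-C4 has to be broken. This step is classed by the bonds that change in it: a carbon-nitrogen bond forms, a carbon-carbon bond breaks, a carbon-nitrogen single bond becomes a double bond and a nitrogen-oxygen double bond becomes a single bond; the other members are steps that start from one molecule, taken from a public data set and computed anew, that share this pattern. The class takes in which changing bonds share an atom and leaves out all else in a structure; in size the members go up to 8 non-hydrogen atoms. The reactant is a propanoic acid with a nitroso group on its central carbon. C2 carries a methyl group, a hydrogen, the nitroso nitrogen N3 and the carboxyl carbon C4, while N3 has two neighbours, C2 and the doubly bonded O6. C4 bears a carbonyl oxygen and a hydroxyl group, and its one link to the rest of the molecule is the bond to C2. The carboxyl group changes its seat from C2 to the adjacent N3. At the saddle point three of the four labelled atoms form a ring, and the fourth lies outside it. In the product, a nitrone, C2-N3 rises to a double bond and N3-O6 drops to a single bond; N3 now bears C4 and a formal positive charge, O6 bears a formal negative charge, and C2 has three neighbours: the methyl carbon, its hydrogen and N3. Both barriers count from the minimum at the reactant end of the path, at B3LYP-D3(BJ)/def2-SVP in the gas phase, with geometries and harmonic frequencies of that level; in this class one molecule passes through the saddle point. A barrier with zero-point energy is the electronic barrier plus the change in the energy that vibrations retain at absolute zero. This step's barrier goes from 40.9 kcal/mol in electronic energy to 39.1 kcal/mol with zero-point energy: by -1.8 kcal/mol. 31 steps of the class are counted: their median correction is -1.7 kcal/mol, and four of five run from -2.4 kcal/mol to -1.0 kcal/mol; this step's correction lies inside that range. The rule to carry over: electronic barrier less 1.7 kcal/mol gives the barrier with zero-point energy, within 0.7 kcal/mol for at least four in five counted steps. 40.9 kcal/mol less 1.7 kcal/mol leaves 39.2 kcal/mol; computed: 39.1 kcal/mol; the gap, 0.1 kcal/mol, lies inside the margin.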